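Look at the groups on the reacting atoms in this reaction as drawn: `CC(C)=[C:7]1[O:6][C:3](=O)[C@@H:5]1c1ncco1>>CC(C)=[C:7]=[CH:5]c1ncco1.O=[C:3]=[O:6]`. As drawn, from left to right, this step is a loss of carbon dioxide from a 4-alkylidene beta-lactone to an allene. What sits on C5? You find one hydrogen and an oxazole ring, joined through the carbon between that ring's nitrogen and oxygen. And on C7? It carries a double bond to a carbon with two methyl groups. C3 bears the carbonyl oxygen, and O6 links C3 to C7, so C3, O6, C7 and C5 make up a ring of four atoms. One molecule stands on the left of the arrow, and two stand on the right: the allene, with the oxazole ring on C5, and carbon dioxide. Which bonds must change? Track the labels across the arrow. C5-C3 breaks, and O6-C7 breaks. C5-C7 rises to a double bond, and C7 in the allene has a double bond on each side, one to C5 and one to the carbon with the two methyl groups. C3-O6 rises to a double bond, and this gives carbon dioxide, with C3 at its centre between O6 and the former carbonyl oxygen. A barrier is counted from the reactant at its lowest located minimum; the barriers told here are electronic energies, all at B3LYP-D3(BJ)/def2-SVP; no structure was relaxed in a solvent model: each such model acts on the gas-phase geometries as they are. This step has a barrier of 43.3 kcal/mol in the gas phase and one of 41.6 kcal/mol in a conductor-like polarizable continuum model of acetonitrile: a change of -1.7 kcal/mol. Among the steps counted for the class, 60 in all, the shifts centre on a median of -2.1 kcal/mol, with eight of ten inside -3.6 kcal/mol to -0.5 kcal/mol; this step, itself counted, lies within that span. Turning to a further step of this class, take 2.1 kcal/mol off the value in the gas phase, and the result estimates that step's barrier in the conductor-like model of acetonitrile; the margin that goes with the estimate is 1.6 kcal/mol, the span's greatest distance from the median; the margin is on the shift alone, not on how true the continuum model is; the margin of this class is larger than half of its median shift (1.6 kcal/mol against 2.1 kcal/mol): in eight of ten counted steps the barrier shifts the same way, by -3.6 kcal/mol at one end and -0.5 kcal/mol at the other. This step's barrier by the rule is 43.3 kcal/mol less 2.1 kcal/mol, which is 41.2 kcal/mol, and the calculation in the conductor-like model of acetonitrile has 41.6 kcal/mol, a distance of 0.4 kcal/mol, inside the margin; with nothing taken off the gap would be 1.7 kcal/mol.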